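`CC(C)/[CH:5]=[CH:7]/[CH2:6][N+:9](C)(C)[O-:3]`

Two bonds have to be dealt with in this step, C5-O3 and C6-N9, and the drawing tells you which way each one goes: `CC(C)/[CH:5]=[CH:7]/[CH2:6][N+:9](C)(C)[O-:3]>>CC(C)[C@H:5]([CH:7]=[CH2:6])[O:3][N:9](C)C`. As drawn, from left to right, this step is a [2,3]-Meisenheimer rearrangement of an allylic amine oxide.

What do you have on the left? One molecule, with a formal positive charge on N9 and a formal negative charge on O3. What is N9 attached to? Two methyl groups, O3, and C6, the methylene end of a three-carbon allyl unit. That unit runs from C6 through C7 to C5, with the C5-C7 double bond drawn E and an isopropyl group on C5.

And on the right? Again you have one molecule, this time with no formal charge on any atom: a hydroxylamine derivative in which O3 links N9 to C5.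

Which bond is new? C5-O3 forms, and it joins the oxygen to the carbon that bears the isopropyl group. Which bond is gone? C6-N9 breaks, and the dimethylamino nitrogen is cut off from the methylene end. What happens to the double bond in the drawing? C5-C7 drops to a single bond and C7-C6 rises to a double bond, which makes C6 the terminal carbon of a vinyl group. C5, an alkene carbon on the left, is a stereocentre on the right, drawn with a defined configuration.

Both reaction energies are taken between the reactant and the product, each at its lowest located minimum, the reactant side's energy being taken off the product side's; everything here is at B3LYP-D3(BJ)/def2-SVP in the gas phase, the geometries and harmonic frequencies too; the class is one in which one molecule becomes another; each species counts as an ideal gas at 1 atm, 298.15 K; what is called the entropy term is minus the temperature times the change of entropy: plus where entropy is lost, minus where it is gained. This step's reaction energy is -16.3 kcal/mol in electronic energy and -17.4 kcal/mol in free energy: a correction of -1.1 kcal/mol. The entropy term alone comes to -0.6 kcal/mol: as many molecules leave as entered, and what changes is mostly vibration; the remaining -0.5 kcal/mol of the correction comes from zero-point energy and thermal enthalpy. For the 17,607 computed steps of whatever class in which one molecule becomes another, the largest with 26 non-hydrogen atoms, the median of the corrections is +0.1 kcal/mol and four in five fall between -1.6 kcal/mol and +3.1 kcal/mol; where no class is known, the rule by the count of molecules adds nothing to the electronic reaction energy; keep a margin of 3.0 kcal/mol. Within the class, over 91 counted steps, the correction has its median at -1.8 kcal/mol; -2.5 kcal/mol to -1.0 kcal/mol holds four of five; this step's own correction lies inside that range. On a further step of the class the estimate of the reaction energy in free energy is its electronic reaction energy less 1.8 kcal/mol, with a margin of 0.8 kcal/mol, and at least four in five of the counted corrections lie that near the median; both margins are on the correction between the two kinds of energy, neither on the level's own error. On this step the rule by the count of molecules adds nothing: -16.3 kcal/mol against -17.4 kcal/mol computed, 1.1 kcal/mol apart, inside the count's margin of 3.0 kcal/mol. The class's rule on this step: -16.3 kcal/mol less 1.8 kcal/mol gives -18.1 kcal/mol, which lies 0.7 kcal/mol from the computed -17.4 kcal/mol, inside the class's margin of 0.8 kcal/mol; on this step the class's rule is the closer of the two.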